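`F[C:1]1=[C:4](C2CC2)[O:3][C:9](=[O:5])[C:2]1=[O:8]`

Let us start with the ring on the board. It has five atoms: C1, C2, C9, O3 and C4. C1 carries a fluorine, C4 carries a cyclopropyl group, and the ring double bond joins these two carbons. C9 carries the carbonyl oxygen O5, and C2 carries the carbonyl oxygen O8. C9 stands between the ring oxygen O3 and C2. Each of its two ring neighbours has a substituted carbon beside it: O3 is bonded to C4, the carbon with the cyclopropyl group, and C2 is bonded to C1, the carbon with the fluorine.

We write the step as drawn: `F[C:1]1=[C:4](C2CC2)[O:3][C:9](=[O:5])[C:2]1=[O:8]>>[O+:5]#[C-:9].F[C:1]([C:4](C1CC1)=[O:3])=[C:2]=[O:8]`.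

The step drawn here, read from left to right, is a loss of carbon monoxide from a furan-2,3-dione to an alpha-oxoketene.

Reading across the arrow, O3-C9 breaks and C9-C2 breaks, and C9 leaves with O5. In the fragment that stays, C1-C4 drops to a single bond, C2-C1 rises to a double bond, and O3-C4 rises to a double bond; in the one that leaves, C9-O5 rises to a triple bond.

The saddle point and the minima on both sides are optimised at B3LYP-D3(BJ)/def2-SVP in gas phase, and each further level on our list is a single point on those geometries. How high is the saddle point for this step, what does the reaction energy come to, and how far do these numbers differ from level to level?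

Unless something else is named, barriers are counted from the reactant at its lowest located minimum and given in electronic energy, in the gas phase, at B3LYP-D3(BJ)/def2-SVP.

We begin with the level that gave the structures, where the step carries a barrier of 31.1 kcal/mol above the reactant at its lowest located minimum, in electronic energy at B3LYP-D3(BJ)/def2-SVP in the gas phase. Its partner in our second column is a reaction energy that comes to 28.0 kcal/mol between the separate, relaxed molecules of the two sides, in electronic energy at B3LYP-D3(BJ)/def2-SVP in the gas phase.

Keeping the same basis set, we write down a barrier of 31.4 kcal/mol above the reactant at its lowest located minimum, in electronic energy at B3LYP/def2-SVP//B3LYP-D3(BJ)/def2-SVP in the gas phase. The entry beside it is a reaction energy that comes to 25.0 kcal/mol between the separate, relaxed molecules of the two sides, in electronic energy at B3LYP/def2-SVP//B3LYP-D3(BJ)/def2-SVP in the gas phase. Set against B3LYP-D3(BJ)/def2-SVP, B3LYP/def2-SVP//B3LYP-D3(BJ)/def2-SVP moves the barrier, counted from the reactant at its lowest located minimum, by 0.3 kcal/mol: the two values count as about the same; both barriers are in electronic energy in the gas phase.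

The next functional on the same basis set brings a barrier of 39.0 kcal/mol above the reactant at its lowest located minimum, in electronic energy at PBE0-D3(BJ)/def2-SVP//B3LYP-D3(BJ)/def2-SVP in the gas phase. For the two sides we note a reaction energy that comes to 36.4 kcal/mol between the separate, relaxed molecules of the two sides, in electronic energy at PBE0-D3(BJ)/def2-SVP//B3LYP-D3(BJ)/def2-SVP in the gas phase. Set against B3LYP-D3(BJ)/def2-SVP, PBE0-D3(BJ)/def2-SVP//B3LYP-D3(BJ)/def2-SVP raises the barrier, counted from the reactant at its lowest located minimum, by 7.9 kcal/mol; both barriers are in electronic energy in the gas phase.

One more functional remains on this basis set, and it brings a barrier of 36.0 kcal/mol above the reactant at its lowest located minimum, in electronic energy at ωB97X-D/def2-SVP//B3LYP-D3(BJ)/def2-SVP in the gas phase. Next to that goes a reaction energy that comes to 28.8 kcal/mol between the separate, relaxed molecules of the two sides, in electronic energy at ωB97X-D/def2-SVP//B3LYP-D3(BJ)/def2-SVP in the gas phase. Set against B3LYP-D3(BJ)/def2-SVP, ωB97X-D/def2-SVP//B3LYP-D3(BJ)/def2-SVP raises the barrier, counted from the reactant at its lowest located minimum, by 4.9 kcal/mol; both barriers are in electronic energy in the gas phase.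

Now we take one functional through two basis sets. The first of the pair comes with a barrier of 32.2 kcal/mol above the reactant at its lowest located minimum, in electronic energy at M06-2X/6-31G(d)//B3LYP-D3(BJ)/def2-SVP in the gas phase. Its second entry is a reaction energy that comes to 25.7 kcal/mol between the separate, relaxed molecules of the two sides, in electronic energy at M06-2X/6-31G(d)//B3LYP-D3(BJ)/def2-SVP in the gas phase. Set against B3LYP-D3(BJ)/def2-SVP, M06-2X/6-31G(d)//B3LYP-D3(BJ)/def2-SVP raises the barrier, counted from the reactant at its lowest located minimum, by 1.1 kcal/mol; both barriers are in electronic energy in the gas phase.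

The last line of the board has a barrier of 31.4 kcal/mol above the reactant at its lowest located minimum, in electronic energy at M06-2X/def2-TZVP//B3LYP-D3(BJ)/def2-SVP in the gas phase. Opposite it we write a reaction energy that comes to 21.7 kcal/mol between the separate, relaxed molecules of the two sides, in electronic energy at M06-2X/def2-TZVP//B3LYP-D3(BJ)/def2-SVP in the gas phase. Set against B3LYP-D3(BJ)/def2-SVP, M06-2X/def2-TZVP//B3LYP-D3(BJ)/def2-SVP moves the barrier, counted from the reactant at its lowest located minimum, by 0.3 kcal/mol: the two values count as about the same; both barriers are in electronic energy in the gas phase.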